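The reactant end of the path holds two molecules, and the step runs as follows: `[BH3-:6][NH3+:9].FC(F)(F)c1ccc([N:8]=[CH2:4])cc1>>[BH2:6][NH2:9].FC(F)(F)c1ccc([NH:8][CH3:4])cc1`. The step drawn here, read from left to right, is a transfer of two hydrogens from an amine borane to an imine.

In the left-hand molecule, B6 and N9 are bonded to each other, with a formal negative charge on boron and a formal positive charge on nitrogen. B6 carries three hydrogens, H6 among them, and N9 carries three, H9 among them. The right-hand molecule has a benzene ring that bears the trifluoromethyl group at one carbon and, at the carbon opposite, N8, which is joined by a double bond to the methylene carbon C4.

Comparing the two sides of the drawing gives the changes. H9 moves from N9 to N8, so H9-N9 breaks and H9-N8 forms. H6 moves from B6 to C4, so B6-H6 breaks and H6-C4 forms. C4-N8 drops to a single bond. H9 and H6 start on neighbouring atoms and arrive on neighbouring atoms. No bond of the ring or of the trifluoromethyl group is among those that change in the drawing. On the right-hand side, boron and nitrogen carry no formal charge.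

For all that comes next, energies are given in electronic energy at B3LYP-D3(BJ)/def2-SVP in the gas phase, unless something else is named, and a barrier is counted from the complex of the two partners. Throughout, the bond orders are of Wiberg's kind, in the IAO basis.

Take H9 and H6, the two atoms in transit. Where do they stand near the start of the stretch in which the bonds change? 2% into the stretch of the path in which the bonds change, the electronic energy at B3LYP-D3(BJ)/def2-SVP in the gas phase stands at 6.3 kcal/mol above the complex of the two partners; H9-N8 is 1.76 Å long (bond order 0.11), H6-C4 is 2.00 Å long (0.08), H9-N9 is 1.05 Å long (0.79), B6-H6 is 1.24 Å long (0.89).

Where does the transition state lie on the way? The transition state comes at 43% of the stretch of the path in which the bonds change.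

How far have the bond changes come there? Judged by how far the bond changes have come at the transition state, 35% on average (under 40% early, over 60% late), the transition state is early; the per cent of the stretch says where it lies on the way, which is another measure. The path has a single stage.

How high is the barrier that H9 and H6 have to cross? The path carries a barrier in electronic energy above the complex of the two partners at B3LYP-D3(BJ)/def2-SVP in the gas phase that comes to 12.1 kcal/mol. Beside it stands a barrier in electronic energy above the complex of the two partners at ωB97M-V/def2-TZVP//B3LYP-D3(BJ)/def2-SVP in the gas phase that comes to 17.0 kcal/mol.

Now look at H9-N8 and H6-C4, the two new bonds. What do they look like on the product side of the barrier? 97% into the stretch of the path in which the bonds change, the electronic energy at B3LYP-D3(BJ)/def2-SVP in the gas phase stands at 19.0 kcal/mol below the complex of the two partners; H9-N8 is 1.02 Å long (bond order 0.87), H6-C4 is 1.11 Å long (0.87), H9-N9 is 2.12 Å long (0.03), B6-H6 is 1.89 Å long (0.07). The point at 97% of that stretch is not the path's end: its energy stands 12.5 kcal/mol above the minimum at the product end of the path. The calculation gives a reaction energy of -31.5 kcal/mol in electronic energy between the minima at the two ends of the path at B3LYP-D3(BJ)/def2-SVP in the gas phase.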